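The fluoro member: `C[C@@H:2]1[CH:9]=[C:8](F)[CH2:7][S:6]1(=O)=O>>C/[CH:2]=[CH:9]/[C:8](F)=[CH2:7].O=[S:6]=O`

The methyl member: `C[C:8]1=[CH:9][C@@H:2](C)[S:6](=O)(=O)[CH2:7]1>>C[C:8](/[CH:9]=[CH:2]/C)=[CH2:7].O=[S:6]=O`

One class holds both reactions shown: taken from left to right as drawn, either one is a cheletropic loss of sulfur dioxide from a 3-sulfolene to a diene.

One swap separates the two: the fluoro member has a fluorine on C8, and the methyl member has a methyl group there. Left-hand side of each reaction: one molecule, a five-membered ring of one sulfur and four carbons, with two oxygens on the sulfur. Right-hand side: two molecules, an open-chain diene and sulfur dioxide, the latter being S6 with its two oxygens. Gone on the right: C2-S6 and C7-S6, both of which break. C2-C9 rises to a double bond, C8-C7 rises to a double bond, and C9-C8 drops to a single bond. The diene chain runs C2, C9, C8, C7, with C7 as its methylene end. Left-hand side, the changed group: directly on C8, an atom whose own bonds change, next to C7, whose bond to S6 breaks. Right-hand side: on C8 again, now an inner diene carbon, next to the methylene end.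

The four numbers rest on the structures optimised in the gas phase; only the medium changes; the reaction energies stay electronic and at B3LYP-D3(BJ)/def2-SVP; for both members the reaction energy is taken between the separate, relaxed molecules of the two sides, right-hand side less left-hand side; which member has the lower, that is the more negative, reaction energy is said only for differences above 1.0 kcal/mol.

The reaction energies in the gas phase are 3.5 kcal/mol (the fluoro member) and 9.0 kcal/mol (the methyl member); the difference comes to 5.5 kcal/mol, and the lower value belongs to the fluoro member.

Taken in a conductor-like polarizable continuum model of acetonitrile, the reaction energy is 6.1 kcal/mol in the fluoro member's case and 12.5 kcal/mol in the methyl member's: a difference of 6.4 kcal/mol, and the fluoro member lies lower.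

The difference, the methyl member's reaction energy less the fluoro member's, is what a formal exchange would cost or give: the methyl member's reaction forwards together with the fluoro member's backwards.

As the medium changes, the fluoro member's reaction energy shifts by +2.6 kcal/mol, the methyl member's by +3.5 kcal/mol; the difference reads +5.5 kcal/mol in the gas phase and +6.4 kcal/mol in the conductor-like model of acetonitrile and so changes by 0.9 kcal/mol.

The count for this class covers 365 pairs built from 285 reactions: a pair's difference changes by a median of 0.5 kcal/mol, against 3.2 kcal/mol for a reaction energy alone, both as sizes; in eight pairs out of ten the change is 0.9 kcal/mol or less; a lower member is named in the gas phase in 269 pairs; in the conductor-like model of acetonitrile that member stays lower in 258, gives way in none, and the call is too close in 11; this pair was itself counted.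

Looking ahead to the next pair of this class, the difference in the gas phase serves as the estimate in the conductor-like model of acetonitrile, to within 0.9 kcal/mol eight times out of ten; the ranking is kept in 258 of 269 ranked pairs; the 0.5 kcal/mol of a difference compares with 3.2 kcal/mol for a reaction energy on its own: at least double; agreement between the two settings is counted; the accuracy of the continuum model is a separate matter.

The rule, applied to this pair, misses by 0.9 kcal/mol, within the 0.9 kcal/mol allowed; and the fluoro member keeps the lower reaction energy from the gas phase to the conductor-like model of acetonitrile.

How often such an estimate holds was counted on some computed cases of the class; for further cases it may hold less often.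

On the same geometries the more reliable ωB97M-V/def2-TZVP gives gas-phase reaction energies of +13.1 kcal/mol for the fluoro member and +17.9 kcal/mol for the methyl member.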